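`C[C:6]1=[N+:5]([O-:3])CCC1.CC[C:4]#[C:7]C>>CC[C:4]1=[C:7](C)[C@@:6]2(C)CCC[N:5]2[O:3]1`

`C[C:6]1=[N+:5]([O-:3])CCC1.CO[C:4]#[C:7]C>>CO[C:4]1=[C:7](C)[C@:6]2(C)CCC[N:5]2[O:3]1`

The two reactions drawn here belong to one class: read from left to right, each is a 1,3-dipolar cycloaddition of a nitrone to an alkyne.

The single change between the two structures sits on C4 of the alkyne: an ethyl group in the ethyl member, a methoxy group, bonded through its oxygen, in the methoxy member. C4 gains a bond in the reaction, so the varied group stands directly on a reacting atom. The other alkyne carbon, C7, carries a methyl group in both members. The nitrone is one and the same molecule in both: a ring of five atoms made up of N5, C6 and three methylene groups. C6 carries a methyl group and is double-bonded to N5, and N5 carries O3, with a formal positive charge on N5 and a formal negative charge on O3. Two bonds form, C6-C7 and O3-C4, and none breaks as drawn. C6-N5 drops to a single bond and C4-C7 drops to a double bond. Each product is neutral and bicyclic: a new ring of five atoms, running O3, C4, C7, C6, N5, shares the C6-N5 bond with the original ring. The ethyl or methoxy group stays on C4, now a ring carbon next to O3.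

All barriers here are electronic energies in the gas phase; either member's barrier starts from the separated molecules; both levels use one set of geometries, optimised at B3LYP-D3(BJ)/def2-SVP; two barriers that lie 1.0 kcal/mol or less apart count as too close to call.

At B3LYP-D3(BJ)/def2-SVP one finds a barrier of 11.8 kcal/mol for the ethyl member and of 8.5 kcal/mol for the methoxy member: the two lie 3.3 kcal/mol apart, and the methoxy member has the lower barrier.

At ωB97M-V/def2-TZVP, the ethyl member has a barrier of 16.3 kcal/mol and the methoxy member one of 13.4 kcal/mol: the two lie 2.9 kcal/mol apart, and the methoxy member has the lower barrier.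

Between B3LYP-D3(BJ)/def2-SVP and ωB97M-V/def2-TZVP the two barriers move by +4.5 kcal/mol (the ethyl member) and +4.9 kcal/mol (the methoxy member): the gap (the methoxy member's barrier less the ethyl member's) goes from -3.3 kcal/mol to -2.9 kcal/mol and so moves by 0.4 kcal/mol.

Among 258 counted pairs that 264 reactions of the class form, 4.9 kcal/mol is the median size of a barrier's move and 0.5 kcal/mol that of a gap's; eight of ten gaps move by 1.0 kcal/mol or less; 180 of the pairs have a gap that is called at B3LYP-D3(BJ)/def2-SVP: at ωB97M-V/def2-TZVP the order is kept in 148 of these, turned round in 1 and too close to call in 31; the count takes in this pair too.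

Should a further pair of this class come up, the gap at ωB97M-V/def2-TZVP is estimated as the gap at B3LYP-D3(BJ)/def2-SVP, plus or minus 1.0 kcal/mol in eight cases of ten; against a gap's 0.5 kcal/mol, a barrier's own median move is 4.9 kcal/mol: twice as much or more; what is counted is what the change of level does to a pair's gap, not the error of either level.

The gap of this pair moves by 0.4 kcal/mol, which lies within the 1.0 kcal/mol that covers eight cases of ten; the pair's order holds: the methoxy member has the lower barrier at B3LYP-D3(BJ)/def2-SVP and at ωB97M-V/def2-TZVP.

How often such an estimate holds was counted on some computed cases of the class; for further cases it may hold less often.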